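Look at this drawing with me: `CC(C)/[CH:2]=[S+:6]/[O-:3].COC[CH:9]=[CH2:1]>>COC[C@@H:9]1[O:3][S:6][C@H:2](C(C)C)[CH2:1]1`. C2 carries an isopropyl group and one hydrogen, and it is double-bonded to S6. S6 holds the positive charge and is joined to O3, which holds the negative one. On the other molecule, C1 is a methylene end, and C9 carries one hydrogen and the methoxymethyl group. The step drawn here, read from left to right, is a 1,3-dipolar cycloaddition of a sulfine (a thiocarbonyl oxide) to an alkene. This sulfine has two forms, and this step starts from the one with the larger group on carbon across from the oxygen; its barrier and reaction energy count from that form alone. To keep the two molecules apart: partner A is `CC(C)/[CH:2]=[S+:6]/[O-:3]`, which bears C2, O3 and S6, and partner B is `[CH2:1]=[CH:9]COC`, which bears C1 and C9.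

What has to happen? Two bonds form, C2-C1 and O3-C9. The new ring holds five atoms: C9, O3, S6, C2 and C1, in that order. C2-S6 drops to a single bond, and C1-C9 drops to a single bond as well. That leaves three things open. How long are the new bonds at the transition state? How far has each one come? And how high is the barrier?

Before the geometry, a glance at the electrons. You have two frontier pairings to compare, the filled orbital of each partner against the empty one of the other. Which gap is the narrower? Here, the gap from the HOMO of partner A to the LUMO of partner B at B3LYP-D3(BJ)/def2-SVP, 6.9 eV, is larger than the gap from the HOMO of partner B to the LUMO of partner A at B3LYP-D3(BJ)/def2-SVP, 5.1 eV.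

Now the saddle point. The optimised structure has C2-C1 at 2.13 Å and O3-C9 at 2.33 Å at the transition state. There the five reacting atoms form a ring, and the arrangement is endo. Compare the finished ring, with C2-C1 measuring 1.55 Å at the product end of the path and O3-C9 measuring 1.42 Å.

How far has each bond come? You need a scale for that: the bond orders are of Wiberg's kind, in the IAO basis and the charges are IAO charges, at B3LYP-D3(BJ)/def2-SVP. On that scale, the bond order of C2-C1 at the transition state, 0.44, is larger than that of O3-C9, 0.27, and C2-C1 is further along than O3-C9 at the transition state. Put as progress, C2-C1 has made 44% of its change in bond order at the transition state, and O3-C9 has made 28% of its change in bond order. What about the bonds of partner A and the old double bond of partner B? The calculation has a bond order of 1.28 for C2-S6, a bond order of 1.52 for C1-C9 and a bond order of 1.15 for S6-O3.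

What do the atoms of partner A carry meanwhile? O3 starts with a charge of -0.80 e on O3 at the reactant end of the path and has a charge of -0.74 e on O3 at the transition state. C2 starts with a charge of -0.35 e on C2 at the reactant end of the path and has a charge of -0.26 e on C2 at the transition state.

Where does all this place the saddle point, and does the path break into stages? The transition state is early, and along the path the bonds change in one stage. The two forming bonds have made 36% of their change in bond order on average at the transition state, and the step runs with a synchronicity of 0.78 at the transition state.

How high is the climb? From here on, unless something else is named, barriers are counted from the complex of the two partners and given in electronic energy, in the gas phase, at B3LYP-D3(BJ)/def2-TZVP//B3LYP-D3(BJ)/def2-SVP. The calculation gives a barrier of 20.7 kcal/mol in electronic energy above the complex of the two partners at B3LYP-D3(BJ)/def2-TZVP//B3LYP-D3(BJ)/def2-SVP in the gas phase. And where does the step end? It ends with a -22.5 kcal/mol reaction energy in electronic energy between the minima at the two ends of the path at B3LYP-D3(BJ)/def2-TZVP//B3LYP-D3(BJ)/def2-SVP in the gas phase.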